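`C[C:2](=[CH2:6])[CH-:1][N+:8](c1ccc([N+](=O)[O-])cc1)=[CH2:3]`

A methyl group on C2 and a para-nitrophenyl group on N8 are what stands next to the reacting atoms in `C[C:2](=[CH2:6])[CH-:1][N+:8](c1ccc([N+](=O)[O-])cc1)=[CH2:3]>>C[C:2]1=[CH:1][N:8](c2ccc([N+](=O)[O-])cc2)[CH2:3][CH2:6]1`. The reactant `C=C(C)[CH-][N+](=C)c1ccc([N+](=O)[O-])cc1` is an open chain, and the product `CC1=CN(c2ccc([N+](=O)[O-])cc2)CC1` holds a five-membered ring. The step drawn here, read from left to right, is a 1,5-electrocyclisation of a C-vinyl azomethine ylide.

What does the reactant offer at its two ends? Its chain runs from the methylene carbon C6 through C2, C1 and N8 to the methylene carbon C3, with a double bond at each end: C2-C6 on one side, N8-C3 on the other. Neither methylene carbon carries any group beyond its two hydrogens. C1, in the middle of the chain, bears one hydrogen.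

Where do the formal charges sit? In the reactant C1 carries the negative charge and N8 the positive one, on neighbouring atoms. In the product both atoms are neutral as drawn.

Which bond is new? C3-C6 forms between the two methylene carbons, and it closes the ring.

Which bonds are gone? No pair of bonded atoms is parted; what the reactant gives up is its two double bonds. C2-C6 drops to a single bond, and N8-C3 drops to a single bond.

Where does a double bond stand in the product? C1-C2 rises to a double bond inside the new ring.

The class is one in which one molecule becomes another; everything here is at B3LYP-D3(BJ)/def2-SVP in the gas phase, the geometries and harmonic frequencies too; both reaction energies are differences between the reactant and the product, each at its lowest located minimum, product side less reactant side; free energies are for ideal gases at 298.15 K, each species at 1 atm. The electronic reaction energy of this step, -50.9 kcal/mol, becomes -48.1 kcal/mol in free energy: the correction amounts to +2.8 kcal/mol. The number of molecules stays the same, so translation and nearly all rotation carry over: the entropy term alone comes to +1.0 kcal/mol; beside the entropy term stands +1.8 kcal/mol of zero-point energy and thermal enthalpy. Leaving the class aside and counting all 14,077 computed steps in which one molecule becomes another, none larger than 26 non-hydrogen atoms, around a median of 0.0 kcal/mol, four in five of the corrections lie from -1.7 kcal/mol to +2.8 kcal/mol; without a class to go by, the estimate is the electronic reaction energy itself, give or take 2.8 kcal/mol. In this class by itself 124 steps are counted: a median correction of +2.7 kcal/mol, with four in five from +2.1 kcal/mol to +3.2 kcal/mol; this step's own correction lies inside that range. On a further step of the class the estimate of the reaction energy in free energy is its electronic reaction energy plus 2.7 kcal/mol, give or take 0.6 kcal/mol, that range's farthest reach from its median; neither margin says how accurate a reaction energy is at this level: each measures the spread of the correction. Here the rule by the count of molecules leaves -50.9 kcal/mol as it stands, and the calculation gives -48.1 kcal/mol: a gap of 2.8 kcal/mol, inside that rule's margin of 2.8 kcal/mol. With the class's median instead, -50.9 kcal/mol plus 2.7 kcal/mol makes -48.2 kcal/mol, 0.1 kcal/mol away from the computed -48.1 kcal/mol, inside the class's margin of 0.6 kcal/mol; of the two the class's rule lands nearer.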